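`Fc1ccccc1/[N:8]=[CH:7]/[O:2][c:5]1ccccc1`

Two groups define this case as drawn, a 2-fluorophenyl ring on N8 and a phenyl ring on O2, in `Fc1ccccc1/[N:8]=[CH:7]/[O:2][c:5]1ccccc1>>Fc1ccccc1[N:8]([CH:7]=[O:2])[c:5]1ccccc1`. In the reactant, N8 is double-bonded to C7, C7 also carries O2, and O2 is joined to the ring carbon C5. The phenyl ring moves from O2 to N8: C5-N8 forms and C5-O2 breaks, while O2-C7 rises to a double bond and C7-N8 drops to a single bond.

The second member is `FC(F)/[N:8]=[CH:7]/[O:2][c:5]1ccccc1`. It differs in one group alone, with difluoromethyl on N8 in place of 2-fluorophenyl. The change therefore sits directly on a reacting atom, the nitrogen that takes up the ring.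

The forecaster pictured N8 attacking C5 with its lone pair, and it reasoned that the outcome would hang on how well N8 could tolerate partial positive charge. A difluoromethyl group should pull density off that lone pair by induction and should make the attack on C5 harder. An aryl group could spread developing positive charge over its pi system, and its single ortho fluorine was thought to be a milder perturbation. The forecaster expected the 2-fluorophenyl member to have the lower barrier, and it guessed the size of the gap.

The level is ωB97M-V/def2-TZVP//B3LYP-D3(BJ)/def2-SVP in the gas phase and the energies are given in electronic energy, unless something else is named; a barrier is counted from the reactant at its lowest located minimum. The blind forecast that the 2-fluorophenyl member would have the lower barrier holds: the barrier in electronic energy above the reactant at its lowest located minimum at ωB97M-V/def2-TZVP//B3LYP-D3(BJ)/def2-SVP in the gas phase for the difluoromethyl member, 47.7 kcal/mol, is higher than that for the 2-fluorophenyl member, 44.5 kcal/mol. As for the size of the gap, the blind forecast of 4.0 kcal/mol for the gap by which the 2-fluorophenyl member would lie below the other, both barriers taken in electronic energy above the reactant at its lowest located minimum at ωB97M-V/def2-TZVP//B3LYP-D3(BJ)/def2-SVP in the gas phase, came out 0.8 kcal/mol too large, which counts as a hit. In the calculation, the barrier in electronic energy above the reactant at its lowest located minimum at ωB97M-V/def2-TZVP//B3LYP-D3(BJ)/def2-SVP in the gas phase of the difluoromethyl member lies 3.2 kcal/mol above that of the 2-fluorophenyl member.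

The two saddle points remain to be examined. By bond order is meant the Wiberg bond order in the IAO basis, by charge the IAO charge, at B3LYP-D3(BJ)/def2-SVP. The optimised structures have lengths of 1.91 Å for C5-N8 and 1.80 Å for C5-O2 at the transition state of the 2-fluorophenyl member and lengths of 1.94 Å for C5-N8 and 1.84 Å for C5-O2 at the transition state of the difluoromethyl member. The bond to ask about next is C5-N8, the one that forms at the substituted nitrogen. The two members are about the same in the C5-N8 distance, the charge on C5 and the charge on O2, all at the transition state. The breaking bond is C5-O2, and here C5-O2 at the transition state of the 2-fluorophenyl member, 1.80 Å, is shorter than that bond at the transition state of the difluoromethyl member, 1.84 Å. On the balance between the two bonds, at the transition state of the 2-fluorophenyl member, C5-O2 and C5-N8 are about equally far along. The transition state is central in both members.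

N8 is the atom that carries the varied group, and the charge on N8 at the transition state of the 2-fluorophenyl member, -0.23 e, is more positive than that at the transition state of the difluoromethyl member, -0.31 e.

The step ends at `O=CN(c1ccccc1)c1ccccc1F` and `O=CN(c1ccccc1)C(F)F`, and the reaction energy in electronic energy between the separate, relaxed molecules of the two sides at ωB97M-V/def2-TZVP//B3LYP-D3(BJ)/def2-SVP in the gas phase for the difluoromethyl member, -17.7 kcal/mol, is lower than that for the 2-fluorophenyl member, -16.6 kcal/mol. Finally, the barrier in electronic energy above the reactant at its lowest located minimum at B3LYP-D3(BJ)/def2-SVP in the gas phase for the difluoromethyl member, 47.8 kcal/mol, is higher than that for the 2-fluorophenyl member, 43.1 kcal/mol.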